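Let us open with two members of one series, the methylthio member and the acetyl member. In the first you have the diene `C=C/C=C/SC`, in the second the diene `C=C/C=C/C(C)=O`, and each of them meets the same aldehyde, `O=CCc1ncco1`. Three more members belong to the series: the methoxymethyl member with `C=C/C=C/COC`, the methyl member with `C=C/C=C/C`, and the 2-furyl member with `C=C/C=C/c1ccco1`.

What do all five share? Look at one of them drawn out in full, the methoxymethyl member with its atoms numbered: `COC/[CH:9]=[CH:1]/[CH:7]=[CH2:3].c1coc(C[CH:4]=[O:2])n1>>COC[C@@H:9]1[CH:1]=[CH:7][CH2:3][C@H:4](Cc2ncco2)[O:2]1`. Read it from left to right. The chain of C9, C1, C7 and C3 is the diene, and its two double bonds are C1-C9 and C3-C7. C4 and O2 are the carbonyl group of the aldehyde. Two new bonds form, C3-C4 and C9-O2, so each end of the diene is tied to one end of the carbonyl group. As drawn, C4-O2 drops to a single bond, C1-C9 and C3-C7 each drop to a single bond, and C7-C1 rises to a double bond. In all five members the reacting atoms form a ring of six atoms at the transition state. Now read the product. Its ring holds five carbons and one oxygen, and the one double bond left in that ring joins C1 and C7.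

What differs from member to member? One place alone: the group on C9. You have just seen that C9 is the end of the diene that takes the new bond to O2. C3, the other end, is a plain methylene end in every member, and C4 keeps its methylene link to the oxazole ring throughout. So the varied group stands directly on one of the four atoms that gain a new bond.

Which atom of the group is bonded to C9? That question sorts the members into three sets. In the methyl and methoxymethyl members it is a saturated carbon, and in the methoxymethyl member that carbon bears an oxygen in turn. In the 2-furyl and acetyl members it is a doubly bonded carbon: a ring carbon of the furan in the one, a carbonyl carbon in the other. In the methylthio member it is sulfur, which carries a methyl group. Look at two products side by side, `CS[C@@H:9]1[CH:1]=[CH:7][CH2:3][C@H:4](Cc2ncco2)[O:2]1` and `CC(=O)[C@@H:9]1[CH:1]=[CH:7][CH2:3][C@H:4](Cc2ncco2)[O:2]1`. In the first, C9 holds both O2 and sulfur. In the second, C9 holds O2 and the acetyl carbonyl carbon.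

That leaves several open questions. How high is the barrier for each member? And what else changes from one member to the next: the lengths of the two new bonds, the charge on C9, the place on the path, the energy of the whole reaction? We take them one at a time.

How high is the climb? One convention comes first: here the level is ωB97M-V/def2-TZVP//B3LYP-D3(BJ)/def2-SVP in the gas phase, energies are told in electronic energy and a barrier is measured from the separated molecules, save where something else is named. Back to the pair you began with. The lowest barrier in electronic energy above the separated molecules at ωB97M-V/def2-TZVP//B3LYP-D3(BJ)/def2-SVP in the gas phase in the series is 16.9 kcal/mol, for the methylthio member. And its partner? The highest barrier in electronic energy above the separated molecules at ωB97M-V/def2-TZVP//B3LYP-D3(BJ)/def2-SVP in the gas phase in the series is 22.3 kcal/mol, for the acetyl member. Between them lies a range of 5.4 kcal/mol between the lowest and the highest value of the barrier in electronic energy above the separated molecules at ωB97M-V/def2-TZVP//B3LYP-D3(BJ)/def2-SVP in the gas phase in the series. Where do the other three sit? The reaction you saw drawn comes out with a barrier of 18.1 kcal/mol in electronic energy above the separated molecules at ωB97M-V/def2-TZVP//B3LYP-D3(BJ)/def2-SVP in the gas phase for the methoxymethyl member. The two left over can stand side by side: the barrier in electronic energy above the separated molecules at ωB97M-V/def2-TZVP//B3LYP-D3(BJ)/def2-SVP in the gas phase for the methyl member, 19.1 kcal/mol, is lower than that for the 2-furyl member, 20.5 kcal/mol.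

Now open up the transition state and measure the two new bonds, each on its own. How long is the carbon-carbon contact in each member? In rising order of the length of C3-C4 at the transition state: the 2-furyl member, 1.87 Å, and the methylthio member, 1.89 Å, about the same; the acetyl member, 1.94 Å; the methyl member, 1.98 Å, and the methoxymethyl member, 1.99 Å, about the same. And the contact between the carbon that carries the group and the oxygen of the aldehyde? In rising order of the length of C9-O2 at the transition state: the methyl member, 2.11 Å, and the methoxymethyl member, 2.12 Å, and the acetyl member, 2.14 Å, about the same; the 2-furyl member, 2.26 Å, and the methylthio member, 2.28 Å, about the same. Does the C9-O2 distance go along with the barrier here?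

Among the five members, in four of the six pairs that differ in both, the lower barrier in electronic energy above the separated molecules at ωB97M-V/def2-TZVP//B3LYP-D3(BJ)/def2-SVP in the gas phase goes with the longer C9-O2 distance at the transition state, in the other two with the shorter: the two do not go one way together; in three further pairs the barrier differs though that distance does not.

Now the charge on C9. Bond orders are Wiberg bond orders in the IAO basis and charges are IAO charges, at B3LYP-D3(BJ)/def2-SVP. Begin with a saturated carbon on C9, where you find a charge of 0.00 e on C9 at the transition state of the methoxymethyl member and a charge of 0.03 e on C9 at the transition state of the methyl member. With a doubly bonded carbon on C9 you meet a charge of -0.04 e on C9 at the transition state of the 2-furyl member and a charge of -0.06 e on C9 at the transition state of the acetyl member. With sulfur on C9 there is a charge of -0.14 e on C9 at the transition state of the methylthio member. Does the charge on C9 go along with the barrier here?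

Among the five members, in four of the eight pairs that differ in both, the lower barrier in electronic energy above the separated molecules at ωB97M-V/def2-TZVP//B3LYP-D3(BJ)/def2-SVP in the gas phase goes with the more negative charge on C9 at the transition state, in the other four with the more positive: the two do not go one way together; in one further pair the barrier differs though that charge does not.

Turn now to the place of each transition state on the path, and take the opening pair again. The transition state of the methylthio member is early, and the transition state of the acetyl member is central. Which of the two new bonds has come further in that pair? At the transition state of the methylthio member, C3-C4 is further along than C9-O2. C3-C4 is further along than C9-O2 at the transition state of the acetyl member. And the member you saw drawn? At the transition state of the methoxymethyl member, C3-C4 is further along than C9-O2, and the transition state of the methoxymethyl member is central. For the two remaining members, the transition state of the 2-furyl member is central, and the transition state of the methyl member is central.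

One quantity is still open, the energy of the whole reaction. In rising order of the reaction energy in electronic energy between the separate, relaxed molecules of the two sides at ωB97M-V/def2-TZVP//B3LYP-D3(BJ)/def2-SVP in the gas phase: the methoxymethyl member, -30.9 kcal/mol, and the methyl member, -30.3 kcal/mol, and the methylthio member, -30.0 kcal/mol, about the same; the acetyl member, -28.5 kcal/mol; the 2-furyl member, -24.5 kcal/mol. Does the reaction energy go along with the barrier here?

Among the five members, in six of the seven pairs that differ in both, the lower barrier in electronic energy above the separated molecules at ωB97M-V/def2-TZVP//B3LYP-D3(BJ)/def2-SVP in the gas phase goes with the lower reaction energy between the separate, relaxed molecules of the two sides, in the other one with the higher; in two further pairs the barrier differs though the reaction energy does not.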